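`CCC[C:2]#[N+:5][CH2-:7].C/[N:3]=[CH:8]/CC(F)(F)F`

Both reactions use the same partner, `C/[N:3]=[CH:8]/CC(F)(F)F`, with a methyl group on N3 and a trifluoroethyl group on C8. Both also use the same three-atom chain of C2, N5 and C7, with a formal positive charge on N5 and a formal negative charge on the methylene end, C7. With its atoms labelled, the propyl case is drawn as `CCC[C:2]#[N+:5][CH2-:7].C/[N:3]=[CH:8]/CC(F)(F)F>>CCC[C:2]1=[N:5][CH2:7][N:3](C)[C@H:8]1CC(F)(F)F`. Two new bonds form, C2-C8 and C7-N3, while C8-N3 drops to a single bond and C2-N5 drops from a triple to a double bond. The product, `CCCC1=NCN(C)[C@H]1CC(F)(F)F`, is a five-membered ring.

One thing differs: the group on C2. In one reaction that group is propyl. In the other the chain is `[CH2-:7][N+:5]#[C:2]C(F)F`, and the group is difluoromethyl, with its two fluorine atoms on the carbon joined to C2. C2 gains a bond in this reaction: the change sits directly on a reacting atom.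

Anyone planning this ring closure has three open questions. What does the swap do to the barrier? How long are the two new bonds at the transition state? Where does each reaction end?

The setting, unless another is named: electronic energy, ωB97M-V/def2-TZVP//B3LYP-D3(BJ)/def2-SVP, the gas phase, with a barrier measured from the complex of the two partners. On the barrier, going from the propyl member to the difluoromethyl member raises the barrier in electronic energy above the complex of the two partners at ωB97M-V/def2-TZVP//B3LYP-D3(BJ)/def2-SVP in the gas phase by 2.9 kcal/mol, from 9.6 kcal/mol to 12.5 kcal/mol.

Now the transition states. The new group stands on C2. Start with C2-C8, then take C7-N3 at the other end of the chain. The optimised structures have C2-C8 at 2.30 Å and C7-N3 at 2.39 Å at the transition state of the propyl member, and C2-C8 at 2.33 Å and C7-N3 at 2.31 Å at the transition state of the difluoromethyl member. Progress along each bond needs a definition: bond orders are Wiberg bond orders in the IAO basis, at B3LYP-D3(BJ)/def2-SVP. Set side by side, the two members are about the same in the C2-C8 distance, the share of its change in bond order that C2-C8 has made and the share of its change in bond order that C7-N3 has made, all at the transition state.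

What about C7-N3, at the other end of the chain? Here the two structures part: C7-N3 at the transition state of the difluoromethyl member, 2.31 Å, is shorter than that bond at the transition state of the propyl member, 2.39 Å. Inside the difluoromethyl structure, C2-C8 and C7-N3 are about equally far along at the transition state of the difluoromethyl member. For the pair as a whole, the transition state is early in both members.

Where does each path end? Both reactions finish in the ring. The propyl member comes to a reaction energy for the propyl member of -62.7 kcal/mol in electronic energy between the minima at the two ends of the path at ωB97M-V/def2-TZVP//B3LYP-D3(BJ)/def2-SVP in the gas phase. The difluoromethyl member comes to a reaction energy for the difluoromethyl member of -61.7 kcal/mol in electronic energy between the minima at the two ends of the path at ωB97M-V/def2-TZVP//B3LYP-D3(BJ)/def2-SVP in the gas phase.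

A further pair of barriers comes from the method behind the geometries. The propyl member has a barrier of 10.2 kcal/mol in electronic energy above the complex of the two partners at B3LYP-D3(BJ)/def2-SVP in the gas phase for the propyl member. The difluoromethyl member has a barrier of 12.9 kcal/mol in electronic energy above the complex of the two partners at B3LYP-D3(BJ)/def2-SVP in the gas phase for the difluoromethyl member.

Which way does the C7-N3 distance go with the barrier in this pair?

In this pair the lower barrier in electronic energy above the complex of the two partners at ωB97M-V/def2-TZVP//B3LYP-D3(BJ)/def2-SVP in the gas phase goes with the longer C7-N3 distance at the transition state.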